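In the reaction `[H]/N=[CH:5]\[N:6](C)C=C.N=[CH2:4]>>[H]/N=[CH:4]\[CH:5]=N/[H].C=C[NH:6]C`, the drawing puts a methyl group and a vinyl group on N6, an imine nitrogen and one hydrogen on C5, and an imine nitrogen and two hydrogens, one of them H4, on C4. This step is classed by the bonds that change in it: a carbon-carbon bond forms, a hydrogen-nitrogen bond forms, a carbon-hydrogen bond breaks and a carbon-nitrogen bond breaks; the other members are steps that start from two molecules, taken from a public data set and computed anew, that share this pattern. Membership goes by the changing bonds and by which of them share an atom, not by what else the molecules bear; the largest member has 10 non-hydrogen atoms.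

The molecule `[H]/N=[CH:5]\[N:6](C)C=C` is an amidine, with C5 bonded to two nitrogens: N6 by a single bond and the imine nitrogen by a double bond. That imine nitrogen bears one hydrogen. Its partner `[CH2:4]=N` is methanimine, in which C4 is doubly bonded to a nitrogen that also bears one hydrogen. Neither reactant contains a ring, and no atom on either side of the arrow carries a formal charge. Two bonds break: C4-H4 in methanimine and N6-C5 in the amidine. Two bonds form, C4-C5 between the two imine carbons and N6-H4 between the amidine nitrogen and the hydrogen from methanimine. At the saddle point, C4, C5, N6 and H4 make up the ring of four atoms. The new C4-C5 bond gives the diimine `[H]/N=[CH:4]\[CH:5]=N/[H]`, in which C4 and C5 each bear one hydrogen and one imine nitrogen. The new N6-H4 bond gives the enamine `C=C[NH:6]C`, in which N6 now bears a hydrogen where the amidine carbon stood.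

Both barriers count from the separated molecules, at B3LYP-D3(BJ)/def2-SVP, with geometries and harmonic frequencies of that level, as ideal gases at 298.15 K and 1 atm each; in this class two molecules meet at the saddle point. Three terms lead from the electronic barrier to the free energy of activation: zero-point energy, thermal enthalpy, and minus the temperature times the entropy, each as a change. This step's barrier: 79.8 kcal/mol in electronic energy, 88.2 kcal/mol in free energy; the correction is +8.4 kcal/mol. Two molecules become one unit at the saddle point, so free motion turns into vibration: the entropy term alone comes to +11.6 kcal/mol. 130 steps counted for the class: a median correction of +9.7 kcal/mol, four in five between +8.3 kcal/mol and +11.2 kcal/mol; this step's correction lies inside that range. On a further step of the class add 9.7 kcal/mol to the electronic barrier and keep a margin of 1.5 kcal/mol: that held in at least four of five counted steps. On this step the rule predicts 89.5 kcal/mol, the calculation finds 88.2 kcal/mol, 1.3 kcal/mol away, inside the margin.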